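Study notes, ketene plus an alkyne: `O=[C:6]=[CH2:9].COC[C:1]#[CH:2]>>COC[C:1]1=[CH:2][CH2:9][C:6]1=O`.

Start with what sits where. On the ketene side, C9 is a bare methylene end with two hydrogens, and C6 is the middle carbon, bonded to C9 on one side and to the oxygen on the other, with no hydrogen on it. On the alkyne side, C2 is the terminal carbon and carries one hydrogen. C1 is the internal carbon and carries the methoxymethyl group: a methylene, then the ether oxygen, then a methyl. That ether oxygen stands two bonds from C1, so the group reaches C1 through its methylene carbon alone.

Now pair the ends. The product has C9 bonded to C2 and C6 bonded to C1, so the methylene end of the ketene lands on the terminal alkyne carbon, and the carbonyl carbon lands on the carbon with the methoxymethyl group. C9-C2 forms and C6-C1 forms, which makes two new carbon-carbon bonds. In the same step C9-C6 drops to a single bond. C1-C2 is drawn triple in the alkyne and double in the product.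

Walk round the product: C1, C2, C9, C6 and back to C1 gives a four-membered ring. C9 keeps both its hydrogens and now stands between C2 and C6. C2 keeps its hydrogen. The oxygen stays on C6 as a carbonyl outside the ring, and the methoxymethyl group stays on C1, right next to that carbonyl carbon.

How high is the saddle point between these two ends?

Energies are electronic, at B3LYP-D3(BJ)/def2-SVP; the barrier is counted from the complex of the two partners; each number in a solvent rests on single points at the gas-phase geometries and is set against the gas phase; 0.5 kcal/mol or less counts as about the same.

In the calculation this ring closure has a barrier of 27.1 kcal/mol in the gas phase.

With the conductor-like model, acetonitrile lowers the barrier by 2.2 kcal/mol; toluene lowers it by 1.1 kcal/mol.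

With SMD, acetonitrile lowers the barrier by 2.5 kcal/mol; toluene lowers it by 1.7 kcal/mol.

The two continuum models part most for toluene: SMD gives a barrier 0.6 kcal/mol lower than the conductor-like model.

Charges are IAO charges.

The labelled atoms are the four carbons as drawn, C1 and C2 of the alkyne and C6 and C9 of the ketene: C9-C2 and C6-C1 form at them, C9-C6 drops to a single bond, and C1-C2 is drawn double in place of triple.

Signs aside, the labelled atoms bear 0.36 e less charge at the transition state than at the reactant end of the path.

Take 100 steps computed alike whose labelled atoms bear over 0.10 e less charge, signs aside, at the transition state: acetonitrile in the conductor-like model lowers the barrier in 31 of them, leaves it about the same in 35 and raises it in 34; this step is among the 31 with the lower barrier; in SMD acetonitrile lowers this step's barrier.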